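A: Start at the far end: a benzene ring shares an edge with a saturated dioxane ring, whose oxygens sit on neighbouring benzene carbons, and a single bond joins the benzene ring to a thiazole ring. Here it is: `c1cc2c(cc1-c1cs[c:6]([NH:2][C:5](=[O:1])[C:7](=[O:4])[NH2:8])[n:9]1)OCCO2`.

B: A neural network potential named OrbMol v2 provided both energies and geometries.

A: The thiazole holds its sulfur and N9 on either side of C6, and the benzene ring is attached at the ring carbon next to N9. From C6 the chain runs on to N2, which bears H2. N2 is bonded to C5, the carbonyl carbon with O1, and C5 is bonded to C7, another carbonyl carbon, with O4 and the amide nitrogen N8.

B: The moving part is C5-N2, with the thiazole and H2 on its nitrogen end and O1 and C7 on its carbon end. The step is a rotation about the carbon-nitrogen bond of an N-aryl amide.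

A: The drawing leaves the arrangement about that bond open. Which neighbour of N2 lies on the side of O1 at each end of the turn?

B: The side of O1 is held by C6 in the form it leaves and by H2 in the form it reaches. At the saddle point C6 and H2 straddle the carbonyl plane and lean away from O1. The torsion O1-C5-N2-H2 runs from about 175° through 117° in the transition state to about 0°. The torsion O1-C5-N2-C6 reads -117° at the transition state, against about 0° in the form it leaves and about -160° in the form it reaches.

A: What happens to the turning bond and to the shape at N2?

B: C5-N2 is 1.36 Å in the form it leaves, 1.44 Å in the transition state and 1.36 Å in the form it reaches. The sum of the three bond angles at N2 is 360° in the form it leaves, about 335° at the transition state and 357° in the form it reaches. In the form it leaves C5-C7 is 1.55 Å, at the saddle point 1.54 Å, in the form it reaches 1.54 Å.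

A: What becomes of the contact between H2 and O4?

B: At the saddle point the contact H2···O4 stands at 2.7 Å; it is 2.1 Å in the form it leaves and 3.8 Å in the form it reaches.

A: Do the thiazole and the outer carbonyl stay still while this happens?

B: The group joined through N2-C6 turns as well. The twist about N2-C6 (zero when flat) goes from about 15° in the form it leaves to about 15° in the transition state and to about 45° in the form it reaches. At the saddle point the tilt about C7-C5, counted from flat, comes to about 20°; it is about 0° in the form it leaves and about 25° in the form it reaches.

A: Now the energies. What stands behind them?

B: The potential aims to copy ωB97M-V/def2-TZVPD.

A: And what does the turn cost?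

B: Counting starts at the first minimum, with gas-phase electronic energy, unless noted. The climb takes a 14.8 kcal/mol barrier in electronic energy. The barrier is that of one starting conformer.

A: And at the far side of the top?

B: The second minimum sits 4.6 kcal/mol above the first in electronic energy. The same profile gives a barrier of 10.2 kcal/mol in electronic energy for the way back. The thermal treatment gives a barrier of 14.7 kcal/mol in free energy at 298 K, low modes after Grimme. The free energy of the step at 298 K comes to 4.6 kcal/mol.

A: Did the turn run both ways around the axis?

B: Just one of the two paths over the top was computed.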